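The forecaster had the two drawn molecules, the product, and the list of bonds that change. It had no energy, no length and no charge from the calculation. To fix the names, partner A is `CO[c:5]1[cH:2][cH:1]o[cH:3]1`, which bears C1, C2, C3 and C5, and partner B is `[O:7]=[CH:9]C1CC1`, which bears O7 and C9. Partner A is a five-membered ring with one ring oxygen and a methoxy group on C5. Partner B is an aldehyde whose carbonyl carbon C9 carries a cyclopropyl ring. In the product C1-C9 and C3-O7 are new bonds, so the five-membered ring is now bridged by C9 and O7. The drawn double bond of the product lies between C2 and C5.

From the structures, the forecaster reasoned that the methoxy group on C5 would feed electron density into the ring and, probably mistakenly, that it would steady positive character building up on the neighbouring C3, a charge that the ring oxygen can share by resonance but the methoxy group cannot. It expected the ring carbon that meets the carbonyl carbon to bond sooner, and it expected the oxygen end to close on C3 afterwards. The carbon-carbon contact at the saddle point should on that reasoning be the shorter of the two, and the carbon-oxygen contact should be the longer. On the energy side, the forecaster argued that the ring would have to give up its cyclic stabilisation and that a plain aliphatic aldehyde should be a poor partner when nothing activates it. It thought that the methoxy group would take something off the cost and that the cyclopropyl group would add hardly anything. With one bond thought to be on its way and the other expected to be still long, the forecaster judged that the saddle point would be neither close to the reactants nor close to the product.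

Now to the calculation, beginning with the geometry. The reacting atoms form a ring of six at the endo saddle point, which has a single imaginary frequency of 527i cm-1. The optimised structure has C1-C9 measuring 1.86 Å at the transition state, against C1-C9 measuring 1.57 Å at the product end of the path. The blind forecast of 2.10 Å for C1-C9 at the transition state came out 0.24 Å too long. The other new bond comes out as C3-O7 measuring 2.01 Å, and the path ends with C3-O7 measuring 1.44 Å at the product end of the path. For this second contact, the blind forecast of 2.40 Å for C3-O7 at the transition state came out 0.39 Å too long.

How far each bond has come is a matter of bond orders, and here charges are IAO charges and bond orders are Wiberg bond orders in the IAO basis, at B3LYP-D3(BJ)/def2-SVP. At the saddle point the bond order of C1-C9 at the transition state, 0.60, is larger than that of C3-O7, 0.37. Measured against the product, C1-C9 has covered 64% of the way to its product bond order at the transition state, while C3-O7 has covered 41% of the way to its product bond order. Electron density has moved between the two molecules as well: partner A has given up 0.29 e of charge at the transition state. Looking at both new bonds, the two forming bonds have made 52% of their change in bond order on average at the transition state. On where the saddle point lies along the way, the blind forecast that the transition state would be central holds: this is a central transition state.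

That leaves the price of getting there. A word on bookkeeping: barriers are counted from the separated molecules; unless something else is named they are given in electronic energy, in the gas phase, at B3LYP-D3(BJ)/def2-TZVP//B3LYP-D3(BJ)/def2-SVP. Bending the two molecules is one part of the bill, and the electronic distortion energy of partner A at B3LYP-D3(BJ)/def2-SVP in the gas phase, 30.0 kcal/mol, is larger than that of partner B, 22.6 kcal/mol. Set against this is an electronic interaction energy of -25.8 kcal/mol between the two distorted partners at the transition state at B3LYP-D3(BJ)/def2-SVP in the gas phase. With the basis set of the geometry the computed result is a 26.7 kcal/mol barrier in electronic energy above the separated molecules at B3LYP-D3(BJ)/def2-SVP in the gas phase. The reaction as a whole has a reaction energy of 8.3 kcal/mol in electronic energy between the separate, relaxed molecules of the two sides at B3LYP-D3(BJ)/def2-TZVP//B3LYP-D3(BJ)/def2-SVP in the gas phase. The climb itself comes out as a 29.6 kcal/mol barrier in electronic energy above the separated molecules at B3LYP-D3(BJ)/def2-TZVP//B3LYP-D3(BJ)/def2-SVP in the gas phase. As to that height, the blind forecast of 25.0 kcal/mol for the barrier in electronic energy above the separated molecules at B3LYP-D3(BJ)/def2-TZVP//B3LYP-D3(BJ)/def2-SVP in the gas phase came out 4.6 kcal/mol too low. B3LYP-D3(BJ)/def2-TZVP puts this step's reaction energy too high: on the same geometries ωB97M-V/def2-TZVP gives -0.9 kcal/mol.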